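Case A, `O=C(Cn1n[n:5][c:7](-[c:8]2[cH:1]ccc[c:2]2C(F)(F)[F:6])[c:3]1-[c:4]1ccccc1)Nc1ccc(-c2ccccc2)cn1`, has a triazole ring at its centre. A benzene ring hangs from the triazole carbon C7 through C8-C7, and a phenyl ring hangs from the neighbouring carbon C3 through C3-C4. The triazole nitrogen beside C3 carries a methylene group, which leads through an amide to a pyridine ring, and that pyridine ring carries a phenyl ring of its own at the far end. Both energies and geometries were taken from a neural network potential named OrbMol v2. The bond to follow in this molecule is C8-C7, which joins the benzene ring to the triazole. Of the four atoms beside the axis of case A, C2 bears a trifluoromethyl group, C1 bears a hydrogen, C3 bears an aryl ring and N5 is bare. In the flat form of case A C2 lines up with N5, and C1 with C3.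

Case B, `Oc1ccc2c(c1)o[c:9]([C:17](F)(F)F)[c:15](-[c:16]1[c:10]([Cl:11])ccc[cH:14]1)[c:13]2=[O:12]`, is a chromone, in which a benzene ring bearing a hydroxyl group is fused to a pyranone ring. The pyranone carbon C15 sits between C13 and C9, and it carries a chlorinated benzene ring through C16-C15, the bond to watch in this second structure. Next to the axis of case B, C14 bears a hydrogen, C10 bears a chlorine, C13 bears a carbonyl oxygen and C9 bears a trifluoromethyl group. In the flat form of case B C10 lines up with C13, and C14 with C9.

Case C, `Clc1cc[c:25](-[c:22]2no[n+:18]([O-:20])[c:21]2-[c:24]2[cH:19]cc(Cl)c[c:23]2Cl)c(Cl)c1`, is a furoxan whose ring carbons C21 and C22 are bonded to each other. Each carries a benzene ring, C21 through C21-C24 and C22 through C22-C25. Both benzene rings are chlorinated, and each has a chlorine at the position opposite its link to the furoxan. The moving bond is C21-C24. Next to the axis of case C, N18 bears an N-oxide oxygen, C22 bears an aryl ring, C23 bears a chlorine and C19 bears a hydrogen. In the flat form of case C N18 lines up with C19, and C22 with C23.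

In each the step is a turn about the bond linking two aromatic rings, through the flat form. How do the barriers of the three rotations rank? The working takes each path in turn, from its geometry to its energy.

Case A comes first. The angle between the two ring planes of case A is about 65° in the form it leaves, 3° at the saddle point and about 70° in the form it reaches. The group joined through C3-C4 of case A turns as well. Where C2 of case A passes N5, the nearest approach is F6···N5 at 2.71 Å.

The chromone follows. The twist about C16-C15 of case B is about 75° in the form it leaves, 5° in the transition state and about 75° in the form it reaches. C9-C17 of case B turns as well on the way. Where C10 of case B passes C13, the nearest approach is Cl11···O12 at 2.76 Å.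

The furoxan completes the geometry. In the form it leaves the twist about C21-C24 of case C is about 55°, at the saddle point 4°, in the form it reaches about 55°. A turn about C22-C25 of case C comes with the motion. At the transition state, where N18 of case C meets C19, O20···H19 is down to 1.95 Å.

Gas-phase electronic energy is meant, counted from the first minimum. The computation finds a barrier of 5.6 kcal/mol for case A. One starting conformer of each molecule was followed. The second result is a saddle point 28.0 kcal/mol above the start for case B. Alongside these stands an 11.4 kcal/mol barrier for case C. From the lowest barrier to the highest the order is case A, case C, case B. The end form carries the same bonds as the start in all of these paths. The end minus the start of case A comes to 0.4 kcal/mol, and the two count as level. The potential approximates ωB97M-V in def2-TZVPD. The end minus the start of case B is 0.0 kcal/mol, too little to call one the lower. One way over the top was computed for each molecule, and more may exist. The end of case C lies 1.3 kcal/mol above the start. These are different molecules, so a gap in barrier need not come from the axis alone.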